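In `C/[CH:3]=[CH:6]/[CH:5]=[CH:9]/C#N.N#C/[CH:1]=[CH:8]/Cl>>C[C@H:3]1[CH:6]=[CH:5][C@@H:9](C#N)[C@@H:1](C#N)[C@@H:8]1Cl`, the bonds to be made are C3-C8 and C9-C1, and no bond is broken outright. The step drawn here, read from left to right, is a Diels-Alder reaction. On the left stand two open-chain molecules. The diene, `C/[CH:3]=[CH:6]/[CH:5]=[CH:9]/C#N`, is a chain with its double bonds C3-C6 and C5-C9 joined through C6-C5, and both are drawn trans. The dienophile, `N#C/[CH:1]=[CH:8]/Cl`, has the single double bond C8-C1, with its two substituents drawn trans across it. C3 and C9 are the ends of the diene, and C8 and C1 are the two alkene carbons. Each of these four carbons bears one hydrogen and one substituent: a methyl group on C3, a cyano group on C9, a cyano group on C1 and a chlorine atom on C8. On the right stands one molecule, `C[C@H:3]1[CH:6]=[CH:5][C@@H:9](C#N)[C@@H:1](C#N)[C@@H:8]1Cl`, a six-membered carbon ring that runs through C3, C6, C5, C9, C1 and C8. C3-C6 drops to a single bond, C5-C9 drops to a single bond and C8-C1 drops to a single bond, while C6-C5 rises to a double bond. C3, C9, C1 and C8 are drawn as stereocentres in the product.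
The geometries come from B3LYP-D3(BJ)/def2-SVP and stay the same at both levels; the comparison is of electronic energies in the gas phase; each reaction energy is taken between the separate, relaxed molecules of the two sides. From B3LYP-D3(BJ)/def2-SVP to B3LYP-D3(BJ)/def2-TZVP this step's reaction energy goes from -35.4 kcal/mol to -28.0 kcal/mol; that is a shift of +7.4 kcal/mol. In this class, with 4,069 steps counted, the shift has its median at +7.6 kcal/mol; +5.0 kcal/mol to +8.9 kcal/mol holds eight of ten; among those counted, this step lies inside that span. On a further step of the class, the estimate of the reaction energy at B3LYP-D3(BJ)/def2-TZVP is the value at B3LYP-D3(BJ)/def2-SVP plus 7.6 kcal/mol, usually to within 2.6 kcal/mol, as far as that span reaches from the median; it is the shift's spread that the margin measures: how near either level comes to the true value is another matter. For this step the rule yields -35.4 kcal/mol plus 7.6 kcal/mol, that is -27.8 kcal/mol; the value computed at B3LYP-D3(BJ)/def2-TZVP is -28.0 kcal/mol; the two values lie 0.2 kcal/mol apart, inside the margin.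

How often such an estimate holds was counted on some computed cases of the class; for further cases it may hold less often.

With the geometries unchanged, a better level, ωB97M-V/def2-TZVP, gives this step a reaction energy of -39.7 kcal/mol.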